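Both reactants are aldehydes. In `C[CH:8]=[O:5]` the carbonyl carbon C8 bears a methyl group, a hydrogen and the oxygen O5. In `C[CH:4](C)[CH:2]=O` the formyl carbon C2 is bonded to C4, and C4 bears two methyl groups and a hydrogen. The same pair is drawn for the other channel as `C[CH:8]=O` and `C[CH:4](C)[CH:2]=O`, where the hydrogen on C8 is named H8.

The fork can be read from the drawn reactions. Channel 2 is `C[CH:8]=[O:5].C[CH:4](C)[CH:2]=O>>C[C@H:8]([O:5][CH:2]=O)[CH:4](C)C`: C4-C8 forms, C2-O5 forms, C4-C2 breaks, and C8-O5 drops to a single bond. The product is one molecule, a formate ester in which O5 links C8 and C2. Channel 1 is `C[CH:8]=O.C[CH:4](C)[CH:2]=O>>C[C:8](=O)[CH:4](C)C.O=[CH2:2]`: C2-H8 forms, C4-C8 forms, C8-H8 breaks and C4-C2 breaks. Its product side holds two molecules, the ketone `C[C:8](=O)[CH:4](C)C` and `[CH2:2]=O`. The two channels share the bond that is lost at C4 and the new bond from C4 to C8. They differ in the partner that C2 takes up, O5 in one case and H8 in the other. In each channel the reacting atoms form a ring of four atoms at the transition state.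

The forecaster reasoned that channel 1 would have to break a carbon-hydrogen bond and a carbon-carbon bond with nothing electron-rich to assist. The forecaster thought that the hydrogen would move between two rearranging carbons with little polarisation to help. For channel 2 the forecaster argued that a lone pair of O5 should add to C2 without any bond being broken to make the new one. The forecaster pictured this attachment polarising the system, and it reasoned that the polarisation would pull the alkyl group over to C8. The forecaster judged that the ester product should be strongly stabilised. The forecaster expected that channel 2 would have the lower barrier.

A convention for the energies comes before any of them: unless something else is named, an energy here is an electronic energy at B3LYP-D3/TZVP in the gas phase, and a barrier is counted from the separate reactants, each as the data set optimised it on its own. The energies are the RGD1 data set's own, at B3LYP-D3/TZVP; the set assigned each saddle point to its reaction with a trained classifier and reports no path followed from any of them at a DFT level; bond orders and charges are ours, at B3LYP-D3(BJ)/def2-SVP on the data set's geometries. On the ranking of the two barriers: the blind forecast that channel 2 would have the lower barrier holds: the barrier in electronic energy at B3LYP-D3/TZVP in the gas phase (above the separate reactants, each as the data set optimised it on its own) on channel 1, 73.9 kcal/mol, is higher than that on channel 2, 69.5 kcal/mol. As to the size of the separation, the blind forecast of 8.0 kcal/mol for the gap by which channel 2 would lie below the other, both barriers taken in electronic energy at B3LYP-D3/TZVP in the gas phase (above the separate reactants, each as the data set optimised it on its own), came out 3.6 kcal/mol too large.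

The geometries come next. The optimised saddle point of the ester-forming channel has lengths of 2.29 Å for C4-C8 and 1.73 Å for C2-O5 and 2.07 Å for C4-C2 at the transition state of channel 2. The four-membered ring of the other saddle point shows lengths of 1.23 Å for C2-H8 and 2.18 Å for C4-C8 and 1.41 Å for C8-H8 and 2.09 Å for C4-C2 at the transition state of channel 1. For what follows, the charges are IAO charges and the bond orders are of Wiberg's kind, in the IAO basis, at B3LYP-D3(BJ)/def2-SVP on the data set's geometries. Among the ring atoms of channel 2, the calculation finds C4 with a charge of -0.18 e at the transition state of channel 2, C2 with a charge of 0.33 e and O5 with a charge of -0.45 e. In channel 1 the atoms that exchange partners include C4 with a charge of -0.17 e at the transition state of channel 1, C2 with a charge of 0.14 e and C8 with a charge of 0.36 e. On the progress of the bonds in channel 1: at the transition state of channel 1, C2-H8 is further along than C4-C8, and C4-C2 is further along than C4-C8 at the transition state of channel 1. At the transition state of channel 1, C4-C8 is less advanced than C8-H8. For the position of the saddle points, the transition state is central in both channels.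

The two product sides are set side by side as well: the reaction energy in electronic energy at B3LYP-D3/TZVP in the gas phase (between the molecules of the two sides, each as the data set optimised it on its own) on channel 2, -23.1 kcal/mol, is lower than that on channel 1, 2.8 kcal/mol.

What remains is the limit of what these two channels show. No winner is named among these channels: the data set holds further channels from this reactant that are not told here. Between the two told, the barrier in electronic energy at B3LYP-D3/TZVP in the gas phase (above the separate reactants, each as the data set optimised it on its own) of channel 2 lies 4.4 kcal/mol below that of channel 1.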